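The question: what separates the two paths by which the nitrone `C=C/[CH:6]=[N+:7](/C)[O-:2]` adds to the alkene `N#C/[CH:8]=[CH:4]/C#N`, and what do their transition states look like?

In the nitrone, C6 carries a vinyl group and a hydrogen and is double-bonded to N7. N7 carries a methyl group and O2, with the formal positive charge on N7 and the formal negative charge on O2. In the alkene, C8 and C4 are joined by a double bond, each bears a cyano group and a hydrogen, and the two cyano groups stand trans across that bond. The reacting ends are C6 and O2 on one molecule and C8 and C4 on the other.

The reaction as drawn is `C=C/[CH:6]=[N+:7](/C)[O-:2].N#C/[CH:8]=[CH:4]/C#N>>C=C[C@@H:6]1[N:7](C)[O:2][C@@H:4](C#N)[C@@H:8]1C#N`. Two bonds form, C6-C8 and O2-C4, and they close a five-membered ring of O2, N7, C6, C8 and C4. C6-N7 drops to a single bond and C8-C4 drops to a single bond. The vinyl group, the methyl group and both cyano groups are carried into the ring unchanged.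

The fork lies at C6, and the two paths go by their names alone. Both make the same bonds. Path 2 ends in `C=C[C@H:6]1[C@@H:8](C#N)[C@H:4](C#N)[O:2][N:7]1C` and path 1 ends in `C=C[C@@H:6]1[C@@H:8](C#N)[C@H:4](C#N)[O:2][N:7]1C`, two products that differ only in the configuration at C6.

From the structures one would expect the cyano group on C8 to end up trans to the vinyl group on path 1 and cis to it on path 2. The forecaster reasoned that a slender cyano group and a flat vinyl group would cost little in either arrangement. It reasoned that the inward cyano group on C8 of path 1 would make an attractive contact with the nitrogen-oxygen region of the nitrone. That same group should also pay a mild price beside the methyl group on N7. The forecaster judged that the attractive term would win by a small margin. The forecaster expected that path 1 would have the slightly lower barrier and that the gap would be small.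

Unless something else is named, an energy here is an electronic energy at ωB97M-V/def2-TZVP on geometries from B3LYP-D3(BJ)/def2-SVP in the gas phase and a barrier is counted from the separated molecules. The blind forecast that path 1 would have the lower barrier holds: the barrier in electronic energy above the separated molecules at ωB97M-V/def2-TZVP//B3LYP-D3(BJ)/def2-SVP in the gas phase on path 2, 8.2 kcal/mol, is higher than that on path 1, 6.5 kcal/mol. On the size of the separation, the blind forecast of 0.7 kcal/mol for the gap by which path 1 would lie below the other, both barriers taken in electronic energy above the separated molecules at ωB97M-V/def2-TZVP//B3LYP-D3(BJ)/def2-SVP in the gas phase, came out 1.0 kcal/mol too small, which counts as a hit.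

Set side by side, the barrier in electronic energy above the separated molecules at ωB97M-V/def2-TZVP//B3LYP-D3(BJ)/def2-SVP in the gas phase of path 1 lies 1.7 kcal/mol below that of path 2, and path 1 is favoured over path 2, of the paths computed. For comparison, the barrier in electronic energy above the separated molecules at B3LYP-D3(BJ)/def2-SVP in the gas phase on path 2, 5.8 kcal/mol, and that on path 1, 5.0 kcal/mol, are about the same. The two products have their own energies: the reaction energy in electronic energy between the separate, relaxed molecules of the two sides at ωB97M-V/def2-TZVP//B3LYP-D3(BJ)/def2-SVP in the gas phase on path 2, -25.0 kcal/mol, is higher than that on path 1, -28.0 kcal/mol.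

The next matter is the shape of each path at its saddle point, where the reacting atoms form a ring of five atoms. Path 2 shows 2.19 Å for C6-C8 and 1.86 Å for O2-C4 at the transition state of path 2. Path 1 shows 2.07 Å for C6-C8 and 1.90 Å for O2-C4 at the transition state of path 1.

How far the forming bonds have come is a matter of their bond orders. By bond order is meant the Wiberg bond order in the IAO basis, at B3LYP-D3(BJ)/def2-SVP. In the calculation, the mean share of their change in bond order that the two forming bonds have made at the transition state of path 2, 48%, and that at the transition state of path 1, 50%, are about the same. The balance between the two forming bonds is a separate question, and here the synchronicity at the transition state of path 1, 0.99, is larger than that at the transition state of path 2, 0.89. For path 1 the picture is plain: at the transition state of path 1, O2-C4 and C6-C8 are about equally far along. As for the position along the path, the transition state is central in both paths.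

Does the C6-C8 distance at the transition state go along with the barrier in this pair?

In this pair the lower barrier in electronic energy above the separated molecules at ωB97M-V/def2-TZVP//B3LYP-D3(BJ)/def2-SVP in the gas phase goes with the shorter C6-C8 distance at the transition state.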